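`C[C:7]#[N+:10][CH-:1]/[C:4](C)=[C:2](/c1ccco1)[CH3:6]`

How far has H6 got at the saddle point on its way from C6 to C7, and what does the trip cost?

Notes to self, starting from the drawing: `C[C:7]#[N+:10][CH-:1]/[C:4](C)=[C:2](/c1ccco1)[CH3:6]>>C/[CH:7]=[N:10]/[CH:1]=[C:4](/C)[C:2](c1ccco1)=[CH2:6]`.

As drawn, from left to right, this step is a [1,6] shift of hydrogen from a methyl group, cis to the dipole on the far carbon of the vinyl group, to the nitrile carbon of a C-vinyl nitrile ylide, giving a 2-azatriene.

Who is who: C7 is the nitrile carbon and carries a methyl group. N10 has the formal plus charge, and C1 has the formal minus charge and one hydrogen. C4 carries a methyl group. C2 carries the furan ring and C6, a methyl carbon with H6 among its hydrogens.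

Which bonds have to change? H6-C7 forms and H6-C6 breaks. The drawing also shifts the double bonds along the chain: C6-C2 rises to a double bond, C4-C1 rises to a double bond, and C2-C4 drops to a single bond. The furan ring is drawn alike on both sides.

Open questions: how long are the two bonds to H6 at the saddle point, and how far has each one come? Does H6 carry charge across? What has happened in the chain meanwhile?

By bond order is meant the Wiberg bond order in the IAO basis, by charge the IAO charge, at B3LYP-D3(BJ)/def2-SVP. The optimised saddle point shows a single imaginary frequency of 983i cm-1 and has H6-C7 at 1.44 Å and H6-C6 at 1.29 Å at the transition state. For progress, H6-C7 has made 40% of its change in bond order, and H6-C6 has made 42% of its change in bond order. At the transition state, H6-C6 and H6-C7 are about equally far along.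

Where between reactant and product does this structure lie? This is a central transition state, and along the path the bonds change in one stage.

Now the chain. The saddle point carries a C6-C2 bond order of 1.23 at the transition state, a C2-C4 bond order of 1.39 and a C4-C1 bond order of 1.34. On the way to the nitrogen, the same structure has an N10-C1 bond order of 1.37.

Now the charge question. For the travelling hydrogen, the calculation has H6 with a charge of 0.13 e at the reactant end of the path and H6 with a charge of 0.12 e at the transition state. The receiving carbon shows C7 with a charge of -0.03 e at the reactant end of the path and C7 with a charge of 0.04 e at the transition state.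

How high is the saddle point, then? For the energies, energies are given in free energy (low modes after Grimme, 1 atm) at ωB97X-D/def2-TZVP//B3LYP-D3(BJ)/def2-SVP in the gas phase and a barrier is counted from the minimum at the reactant end of the path, unless something else is named. The calculation gives a 10.2 kcal/mol barrier at ωB97X-D/def2-TZVP//B3LYP-D3(BJ)/def2-SVP in the gas phase, in free energy (low modes after Grimme, 1 atm), above the minimum at the reactant end of the path for this step.

Where does the step end? The path closes with a reaction energy of -24.5 kcal/mol at ωB97X-D/def2-TZVP//B3LYP-D3(BJ)/def2-SVP in the gas phase, in free energy (low modes after Grimme, 1 atm), between the minima at the two ends of the path.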